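What bonds have to be made and broken in `COC[C:8]1=[CH:3][C:7](=O)[C@H:4]1OC>>COC/[C:8]([CH:3]=[C:7]=O)=[CH:4]/OC`, and what stands on each side of the arrow?

C7-C4 is the one bond that breaks, and no new bond joins atoms that were apart. As drawn, from left to right, this step is an electrocyclic ring opening of a cyclobutenone to a vinylketene.

On the left is a four-membered ring of the carbons C8, C3, C7 and C4. C7 is the ring's carbonyl carbon, and C8 and C3 share the ring double bond. C4 is a stereocentre bearing one hydrogen and a methoxy group. C8 carries a methoxymethyl group, and C3 carries one hydrogen.

On the right is an open chain. C7-C3 rises to a double bond, and C7 now stands between C3 and the oxygen as the central carbon of the ketene unit. C3-C8 drops to a single bond. C8-C4 rises to a double bond. C4 is no longer a stereocentre: it is now a doubly bonded carbon bearing the methoxy group. Across that double bond, the drawing places the methoxy group on C4 trans to the methoxymethyl group on C8 and cis to C3.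

The energies are electronic, in the gas phase; a reaction energy is the difference between the reactant and the product, each at its lowest located minimum; the geometries come from B3LYP-D3(BJ)/def2-SVP and stay the same at both levels.

For this step the calculation gives a reaction energy of -9.3 kcal/mol at B3LYP-D3(BJ)/def2-SVP and of -6.2 kcal/mol at ωB97M-V/def2-TZVP: a shift of +3.1 kcal/mol.

Among the 919 steps counted for this class, the shift has its median at +2.6 kcal/mol; +1.2 kcal/mol to +4.1 kcal/mol holds eight of ten; this step, one of those counted, lies inside that span.

For a further step in this class, its reaction energy at B3LYP-D3(BJ)/def2-SVP plus 2.6 kcal/mol stands for the one at ωB97M-V/def2-TZVP, usually to within 1.5 kcal/mol (how far that span reaches from its median); the margin is on the shift between the two levels alone, not on how accurate either level is.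

Applied to this step, the rule turns -9.3 kcal/mol into -6.7 kcal/mol (plus 2.6 kcal/mol), against -6.2 kcal/mol at ωB97M-V/def2-TZVP, a gap of 0.5 kcal/mol, inside the margin.

How often such an estimate holds was counted on some computed cases of the class; for further cases it may hold less often.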